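How high is the barrier of the step `C(=O)(O)c1ccc(cc1)O[C@H]1[C@](CC)(C(=O)N1C(NCc1ccccc1)=O)C[CH:5]=[CH2:7].[C:3](#[N+:6][O-:9])c1ccc(F)cc1>>c1(ccccc1)CNC(N1[C@@H](Oc2ccc(cc2)C(=O)O)[C@@](CC)(C[C@H:5]2[O:9][N:6]=[C:3]([CH2:7]2)c2ccc(F)cc2)C1=O)=O`, and how long are the new bonds C7-C3 and C5-O9 at its transition state?

The forecaster reasoned that the alkene was unactivated. The forecaster had the structures, the bonds that change, the method and what was asked, but no number. It reasoned that the beta-lactam one methylene away should exert only a weak inductive effect on the pi bond and no conjugation. The fluorine on the aryl ring was thought to have little influence on the dipole. The forecaster concluded that the step should behave much like a simple aryl nitrile oxide adding to an alkyl-substituted ethylene. The forecaster argued that the dipole must bend at carbon and nitrogen, and that this bending would carry most of the intrinsic cost. The forecaster reasoned that attractive dispersion contacts between the aryl ring of the nitrile oxide and the large substrate, with its benzyl urea and aryloxy groups, should lower the barrier below that of a small alkene. For the geometry, the forecaster expected the carbon-carbon bond to be formed further than the carbon-oxygen bond. The forecaster reasoned that C3 would be the main site of bonding at the unsubstituted terminal carbon C7. It thought that O9 would approach the more substituted carbon C5, and that this bond would stay noticeably longer.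

Now the structures as drawn. In the substrate, C5 and C7 are the two carbons of the terminal alkene, and C7 is its methylene end. In the fluorophenyl nitrile oxide, C3 bears the aryl ring and is triple-bonded to N6, and N6 carries O9. In the product, C7-C3 and C5-O9 are new bonds, C7-C5 has dropped to a single bond, and C3 is double-bonded to N6.

As drawn, the step is a cycloaddition of a nitrile oxide to a terminal alkene. OrbMol v2 (a neural network potential) supplied both geometries and energies. The potential aims to copy ωB97M-V/def2-TZVPD. Energies and geometries both carry a correction from a small network trained on like steps at the potential's target DFT level. The measure is gas-phase electronic energy, from the separate molecules.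

The calculation assigns the step a -49.4 kcal/mol reaction energy, between the separate, relaxed molecules of both sides. For the height of the step, the computed answer is an activation barrier of 12.5 kcal/mol. The blind forecast of 9.0 kcal/mol for the barrier lay 3.5 kcal/mol too low. The barrier rests on a single initial conformer.

The next question concerns the saddle point itself. GFN2-xTB gave the Wiberg bond orders and the charges. The substrate has given up electron density at the saddle point, and the fluorophenyl nitrile oxide has taken up electron density at the saddle point. The two new bonds carry a bond order of 0.27 for C7-C3 at the transition state and a bond order of 0.19 for C5-O9. The alkene and the nitrile oxide unit show a bond order of 1.68 for C7-C5, a bond order of 2.06 for C3-N6 and a bond order of 1.38 for N6-O9.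

What remains is the geometry of the two new bonds. The finished ring shows C7-C3 of length 1.51 Å at the path's product end and C5-O9 measuring 1.45 Å at the product end of the path. The new carbon-carbon bond has a C7-C3 distance of 2.18 Å in the transition state. The guess of 2.22 Å for C7-C3 was 0.04 Å too long. The new carbon-oxygen bond has a C5-O9 separation of 2.27 Å in the transition structure. The guess of 2.47 Å for C5-O9 lay 0.20 Å too long.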